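Class, here are the bonds to watch in `c1ccc(-[c:6]2nc[cH:3][n:9][n:4]2)cc1.C[C:2]#[CH:8]>>C[c:2]1[cH:3]cn[c:6](-c2ccccc2)[cH:8]1.[N:9]#[N:4]`: C6-C8 and C3-C2 have to form, and C6-N4 and N9-C3 have to break. What do you see on the atoms themselves? C6 carries the phenyl group, C2 carries the methyl group, and C8 carries a hydrogen. N9 and N4 are neighbours in the six-membered ring of `c1ccc(-[c:6]2nc[cH:3][n:9][n:4]2)cc1`, and they leave as `N#N`. What remains? The six-membered ring of `C[c:2]1[cH:3]cn[c:6](-c2ccccc2)[cH:8]1` holds C2, C3, C6 and C8, with the phenyl group on C6 and the methyl group on C2.

As drawn, from left to right, this step is a Diels-Alder reaction of a triazine or pyridazine with an alkyne in which dinitrogen leaves in the same kinetic step. From the saddle point the path followed at this level leads down to the aromatic ring and N2 and passes the bicyclic adduct's geometry without stopping at a minimum.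

Now you want energies. The saddle point and the minima on both sides of it were optimised at B3LYP-D3(BJ)/def2-SVP, and each further level you meet today is a single point on those structures. Two questions are open for you. How high is the barrier at each level? And how far does each of those barriers lie from the one at the level of the geometry? One convention for all that comes: what follows is electronic energy at B3LYP-D3(BJ)/def2-SVP in the gas phase wherever nothing else is named, with each barrier counted from the separated molecules.

For the starting barrier the calculation gives a 21.8 kcal/mol barrier in electronic energy above the separated molecules at B3LYP-D3(BJ)/def2-SVP in the gas phase. What do the single points say? Next comes a 21.9 kcal/mol barrier in electronic energy above the separated molecules at M06-2X/6-31G(d)//B3LYP-D3(BJ)/def2-SVP in the gas phase. Keep that functional's name and change the basis set, and you have a 23.1 kcal/mol barrier in electronic energy above the separated molecules at M06-2X/6-311+G(d,p)//B3LYP-D3(BJ)/def2-SVP in the gas phase. The third single point brings a 25.7 kcal/mol barrier in electronic energy above the separated molecules at ωB97X-D/6-311+G(d,p)//B3LYP-D3(BJ)/def2-SVP in the gas phase.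

And the energy of the reaction, from the two reactants to `Cc1ccnc(-c2ccccc2)c1` and `N#N`? Write down a reaction energy of -95.2 kcal/mol in electronic energy between the separate, relaxed molecules of the two sides at B3LYP-D3(BJ)/def2-SVP in the gas phase. Beside it you place a reaction energy of -97.4 kcal/mol in electronic energy between the separate, relaxed molecules of the two sides at M06-2X/6-31G(d)//B3LYP-D3(BJ)/def2-SVP in the gas phase. Then comes a reaction energy of -96.7 kcal/mol in electronic energy between the separate, relaxed molecules of the two sides at M06-2X/6-311+G(d,p)//B3LYP-D3(BJ)/def2-SVP in the gas phase. The third single point brings a reaction energy of -97.0 kcal/mol in electronic energy between the separate, relaxed molecules of the two sides at ωB97X-D/6-311+G(d,p)//B3LYP-D3(BJ)/def2-SVP in the gas phase.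

Now back to the barrier, and to your second question. Take the shifts in the order you took the barriers: in electronic energy in the gas phase, the change from B3LYP-D3(BJ)/def2-SVP to M06-2X/6-31G(d)//B3LYP-D3(BJ)/def2-SVP moves the barrier, counted from the separated molecules, by 0.1 kcal/mol, which counts as about the same. For the next single point, in electronic energy in the gas phase, the change from B3LYP-D3(BJ)/def2-SVP to M06-2X/6-311+G(d,p)//B3LYP-D3(BJ)/def2-SVP raises the barrier, counted from the separated molecules, by 1.3 kcal/mol. And for the third, in electronic energy in the gas phase, the change from B3LYP-D3(BJ)/def2-SVP to ωB97X-D/6-311+G(d,p)//B3LYP-D3(BJ)/def2-SVP raises the barrier, counted from the separated molecules, by 3.9 kcal/mol.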